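Student: How close can one get to this transition state from the drawn structures alone?

Start with what the forecaster could see. It had the reactant `[H]/[N:1]=[CH:6]\[C:7](=C)[CH:2]([CH3:8])O`, the two products `C=CO` and `C=C=CN`, the list of bonds that change, and the level and the medium. It saw no energy, no length and no bond order from the calculation.

The drawing itself says a good deal. H8 sits on the methyl carbon C8, and C8 is joined to C2, the carbon that bears the hydroxyl group. C2 is joined to C7, C7 to C6, and C6 to the imine nitrogen N1. When H8 moves across, C8-H8 breaks and N1-H8 forms, while C2-C7 breaks and the molecule falls into two fragments. The reacting atoms make a ring of six. C2-C8 rises to a double bond, C7-C6 rises to a double bond, and C6-N1 drops to a single bond.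

Now the reasoning. The forecaster reasoned that the hydroxyl group on C2 should ease the breaking of the bond to C7. It thought that the cumulated double bonds built at C7 would cost energy, and that giving up the imine double bond would cost energy too. The forecaster concluded that the products should lie above the reactant, and it inferred that the transition state would therefore look like the products. For the barrier the forecaster assumed a customary range for fragmentations of this type, and it judged that the two opposing influences would leave the value near the middle of that range. The forecaster pictured the bond from C2 to C7 as stretched but still within weak contact, and it expected the bond from C8 to H8 to be clearly elongated.

Then the calculation. The path has a single stage. The saddle point shows N1-H8 at 1.32 Å and C8-H8 at 1.36 Å and C2-C7 at 2.33 Å at the transition state, and it has a single imaginary frequency of 1447i cm-1. For the bonding a convention is needed: the charges are IAO charges and the bond orders are of Wiberg's kind, in the IAO basis. With it, the three forming and breaking bonds have made 56% of their change in bond order on average at the transition state, and the calculation gives a synchronicity of 0.88 at the transition state.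

For the energies, barriers are counted from the minimum at the reactant end of the path; unless something else is named they are given in electronic energy, in the gas phase, at B3LYP-D3(BJ)/def2-SVP. The calculation gives a barrier of 69.5 kcal/mol in electronic energy above the minimum at the reactant end of the path at B3LYP-D3(BJ)/def2-SVP in the gas phase. It also gives a reaction energy of 33.0 kcal/mol in electronic energy between the minima at the two ends of the path at B3LYP-D3(BJ)/def2-SVP in the gas phase.

Now the verdicts, one at a time. On the height of the climb, the blind forecast of 44.0 kcal/mol for the barrier in electronic energy above the minimum at the reactant end of the path at B3LYP-D3(BJ)/def2-SVP in the gas phase came out 25.5 kcal/mol too low. On the place of the saddle point along the path, the blind forecast that the transition state would be late does not hold: this is a central transition state. On the bond to the moving hydrogen, the blind forecast of 1.35 Å for C8-H8 at the transition state came out 0.01 Å too short, which counts as a hit. On the bond between the two fragments, the forecast of 2.15 Å for C2-C7 came out 0.18 Å too short.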